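Question: for the rearrangement `O[N:5]([CH:2]=[O:3])[C:10](O)([OH:6])[CH3:9]>>O[N:5]([CH:2]([OH:3])[CH3:9])[C:10](O)=[O:6]`, say which bonds change, where on the path the transition state lies, in what sequence the bonds change, and how high the barrier is.

Answer. Start with the groups around the reacting atoms in `O[N:5]([CH:2]=[O:3])[C:10](O)([OH:6])[CH3:9]`. The nitrogen N5 carries a hydroxyl group and links two carbons. One is C2, a formyl carbon with one hydrogen and a double bond to O3. The other is C10, which holds four substituents: N5, the methyl carbon C9, an unlabelled hydroxyl group, and the hydroxyl oxygen O6 with its hydrogen H6. In the product `O[N:5]([CH:2]([OH:3])[CH3:9])[C:10](O)=[O:6]` the methyl group stands on C2, the former H6 stands on O3, and C10 has become the carbon of a carboxyl group on N5.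

Comparing the two drawings gives the list of changes. C9-C10 breaks and C2-C9 forms, so the methyl group moves from one carbon on N5 to the other. O6-H6 breaks and O3-H6 forms, so the hydrogen moves from one oxygen to the other. C10-O6 rises to a double bond, and C2-O3 drops to a single bond. The reacting atoms form a ring of six atoms at the transition state.

Three things are open. Do the methyl shift and the hydrogen shift run side by side, or one after the other? Where on the path is the top? How high is it?

Two conventions are needed for what comes next: bond orders are Wiberg bond orders in the IAO basis and charges are IAO charges, and what follows is electronic energy at B3LYP-D3(BJ)/def2-SVP in the gas phase wherever nothing else is named, with each barrier counted from the minimum at the reactant end of the path.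

On the way up, the thing to look at is how the methyl carbon stands between its two carbons, and where H6 stands between its two oxygens: at 23% of the stretch of the path in which the bonds change the electronic energy at B3LYP-D3(BJ)/def2-SVP in the gas phase is 73.2 kcal/mol above the minimum at the reactant end of the path, with C2-C9 at 2.26 Å (bond order 0.15), O3-H6 at 1.64 Å (0.13), C9-C10 at 2.08 Å (0.58), O6-H6 at 1.00 Å (0.71).

As for the top, the transition state comes at 42% of the stretch of the path in which the bonds change. The optimised saddle point stands for a barrier in electronic energy above the minimum at the reactant end of the path at B3LYP-D3(BJ)/def2-SVP in the gas phase that comes to 80.0 kcal/mol. A single-point calculation on the same geometries yields a barrier in electronic energy above the minimum at the reactant end of the path at ωB97M-V/def2-TZVP//B3LYP-D3(BJ)/def2-SVP in the gas phase that comes to 80.1 kcal/mol.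

Beyond the top, the same four distances are read again, with attention to which oxygen now holds H6: at 75% of the stretch of the path in which the bonds change the electronic energy at B3LYP-D3(BJ)/def2-SVP in the gas phase is 48.2 kcal/mol above the minimum at the reactant end of the path, with C2-C9 at 1.95 Å (bond order 0.83), O3-H6 at 1.01 Å (0.68), C9-C10 at 2.39 Å (0.03), O6-H6 at 1.51 Å (0.17).

What remains is the sequence. For the methyl carbon's old bond against the hydrogen's new one, the calculation finds that along the path C9-C10 changes before O3-H6. For the two bonds of H6, along the path O6-H6 and O3-H6 change together.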